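The bonds to make and break are read from `CO[C:6]#[CH:8].C1CC1O[BH:5]OC1CC1>>CO[C:6](=[CH2:8])[B:5](OC1CC1)OC1CC1`: C6-B5 and C8-H5 form, and B5-H5 breaks. The step drawn here, read from left to right, is a hydroboration of an alkyne by a free monomeric borane, boron and hydrogen adding to one side over four centres. The left side holds two molecules. One is the terminal alkyne `[CH:8]#[C:6]OC`, in which C6 and C8 are joined by a triple bond, C6 carries a methoxy group through its oxygen, and C8 carries one hydrogen. The other is the borane `[BH:5](OC1CC1)OC1CC1`, in which B5 bears H5 and two cyclopropyloxy groups, each bound to boron through its oxygen. Each of those groups ends in a three-membered carbon ring. The right side holds one molecule, the alkene `[CH2:8]=[C:6](OC)[B:5](OC1CC1)OC1CC1`. H5 passes from B5 to C8, and C8 stands there as a methylene end with two hydrogens. C6-C8 is drawn as a double bond. C6 has the methoxy oxygen and B5 as its two further partners, and both substituents therefore sit on one alkene carbon, with C8 carrying neither. B5 is bonded to C6 and to the two oxygens of its cyclopropyloxy groups, three partners in all. Both levels are run on one set of geometries, from B3LYP-D3(BJ)/def2-SVP; reaction energies are differences between the separate, relaxed molecules of the two sides; all energies are electronic energies in the gas phase. At M06-2X/def2-TZVP this step's reaction energy is -55.5 kcal/mol; at ωB97M-V/def2-TZVP it is -58.0 kcal/mol; the shift is -2.5 kcal/mol. In this class, with 104 steps counted, the median shift is -1.9 kcal/mol and eight of ten fall between -2.3 kcal/mol and -1.4 kcal/mol; among those counted, this step lies under that span. For a further step of this class, its reaction energy at M06-2X/def2-TZVP less 1.9 kcal/mol stands for the one at ωB97M-V/def2-TZVP, give or take 0.5 kcal/mol, as far as that span reaches from the median; the margin is on the shift between the two levels alone, not on how accurate either level is. Applied to this step, the rule turns -55.5 kcal/mol into -57.4 kcal/mol (less 1.9 kcal/mol); at ωB97M-V/def2-TZVP the calculation gives -58.0 kcal/mol, 0.6 kcal/mol away, outside the margin.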